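A: Start with the drawing, `C[CH:8](C)[NH:4]/[C:7](N)=[N:5]\[C-:9]=[NH2+]`. C8 is a carbon with two methyl groups and one hydrogen, attached to N4. N4 carries a hydrogen and is bonded to C7. C7 also holds an amino group and is doubly bonded to N5. N5 leads on to C9, which is drawn with a negative formal charge next to a positively charged nitrogen that carries two hydrogens.

B: And the other side of the arrow?

A: `[H]/[N:4]=[C:7](N)/[N:5]=[C:9](/N)[CH:8](C)C`. The isopropyl carbon has left N4 and now stands on C9. In bond terms, C8-N4 breaks and C8-C9 forms.

B: What about the chain between the two ends?

A: As drawn, C7-N4 rises to a double bond, C7-N5 drops to a single bond, and C9-N5 rises to a double bond. The formal charges are gone in the product, and the nitrogen on C9 is a plain amino group.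

B: So C8 passes from one end of the chain N4, C7, N5, C9 to the other. What does that make of the saddle point?

A: There the reacting atoms form a ring of five atoms: C8, N4, C7, N5 and C9.

B: Then the open questions. How high is the barrier for this migration? And how far does the number differ when other levels are applied to the same set of optimised structures?

A: The convention comes before any energy: the level is B3LYP-D3(BJ)/def2-SVP in the gas phase and the energies are given in electronic energy, unless something else is named; a barrier is counted from the minimum at the reactant end of the path.

B: Shifts before absolute values, please. Which level do you take up to begin with?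

A: The two with the triple-zeta basis set, one functional after the other. As for the one, in electronic energy in the gas phase, the change from B3LYP-D3(BJ)/def2-SVP to M06-2X/def2-TZVP//B3LYP-D3(BJ)/def2-SVP raises the barrier, counted from the minimum at the reactant end of the path, by 5.6 kcal/mol.

B: And the other one?

A: Here, in electronic energy in the gas phase, the change from B3LYP-D3(BJ)/def2-SVP to ωB97M-V/def2-TZVP//B3LYP-D3(BJ)/def2-SVP raises the barrier, counted from the minimum at the reactant end of the path, by 5.3 kcal/mol.

B: Now the barriers themselves, side by side, with the variant without the dispersion term included.

A: For this saddle point, keeping the structures of the saddle point and of the minima on both sides as B3LYP-D3(BJ)/def2-SVP gave them, the barrier in electronic energy above the minimum at the reactant end of the path in the gas phase is 50.9 kcal/mol at B3LYP-D3(BJ)/def2-SVP, 52.0 kcal/mol at B3LYP/def2-SVP, 56.6 kcal/mol at M06-2X/def2-TZVP and 56.2 kcal/mol at ωB97M-V/def2-TZVP.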